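`COC(=O)O[C:7]1=[C:6](C)[N:3](C)[C:2](=[O:1])[C:9]1=[O:10]`

The reacting atoms sit in a ring with two neighbouring carbonyl groups. C2 carries O1 and is bound to N3. N3 bears a methyl group and is also joined to C6. C9 carries O10 and is bound to C7, and C7 bears a carbonate group through oxygen. C6, the partner of C7 in the ring double bond, bears a second methyl group. The ring has five members.

The reaction as drawn is `COC(=O)O[C:7]1=[C:6](C)[N:3](C)[C:2](=[O:1])[C:9]1=[O:10]>>COC(=O)O[C:7](/[C:6](C)=[N:3]/C)=[C:9]=[O:10].[C-:2]#[O+:1]`. As drawn, from left to right, this step is a loss of carbon monoxide from a pyrrole-2,3-dione to an imidoylketene. Two bonds break, N3-C2 and C2-C9, and C2 leaves with O1 as carbon monoxide. In the open chain that remains, C9 is a ketene carbon, C6-C7 has dropped to a single bond, and N3 is an imine nitrogen doubly bound to C6.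

Which of the two bonds should go before the other? The forecaster reasoned that C2-C9 between two carbonyl carbons would be weakened by the adjacent dipoles. It thought N3-C2 would be stiffened as an amide bond. The forecaster expected C2-C9 to break before N3-C2, and it expected N3-C2 to linger until the nitrogen lone pair turned toward N3-C6.

What shape should the path have? The forecaster pictured a single transition state followed by a second phase in which the amide bond would give way. It concluded that the path would run in two stages.

Where should the transition state lie? The forecaster expected the products to lie above the reactant in electronic energy, and it inferred a late transition state with the ring largely opened.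

And how high should the barrier be? The forecaster reasoned that such cyclic diones would need sustained heating, and it guessed the barrier from that.

Now the path itself, from the reactant end. Unless something else is named, an energy here is an electronic energy at B3LYP-D3(BJ)/def2-SVP in the gas phase, and a barrier is counted from the minimum at the reactant end of the path. Charges are IAO charges and bond orders are Wiberg bond orders in the IAO basis. Take N3-C2 and C2-C9, the two bonds at C2: 24% into the stretch of the path in which the bonds change, the electronic energy at B3LYP-D3(BJ)/def2-SVP in the gas phase stands at 30.5 kcal/mol above the minimum at the reactant end of the path; N3-C2 is 1.63 Å long (bond order 0.82), C2-C9 is 1.96 Å long (0.61).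

Where does the transition state lie? The transition state comes at 62% of the stretch of the path in which the bonds change. The blind forecast that the transition state would be late holds: judged by how far the bond changes have come at the transition state, 80% on average (under 40% early, over 60% late), the transition state is late; the per cent of the stretch says where it lies on the way, which is another measure.

Do N3-C2 and C2-C9 change together or one after the other? The blind forecast that C2-C9 would change before N3-C2 along the path stays open: the calculation does not settle it. N3-C2 is half changed at 37% of the stretch of the path in which the bonds change, and C2-C9 is half changed at 39% of that stretch. At the transition state, C2-C9 and N3-C2 are about equally far along.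

How high is the barrier? The calculation gives a barrier of 47.7 kcal/mol in electronic energy above the minimum at the reactant end of the path at ωB97M-V/def2-TZVP//B3LYP-D3(BJ)/def2-SVP in the gas phase. The path itself shows a barrier of 50.8 kcal/mol in electronic energy above the minimum at the reactant end of the path at B3LYP-D3(BJ)/def2-SVP in the gas phase. The blind forecast of 36.0 kcal/mol for the barrier in electronic energy above the minimum at the reactant end of the path at B3LYP-D3(BJ)/def2-SVP in the gas phase lies 14.8 kcal/mol under the calculated value.

What shape does the path take? The blind forecast that the path would run in two stages holds: the path runs in two stages through a single transition state, with no minimum between them.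

Look again at N3-C2 and C2-C9: 99% into the stretch of the path in which the bonds change, the electronic energy at B3LYP-D3(BJ)/def2-SVP in the gas phase stands at 47.7 kcal/mol above the minimum at the reactant end of the path; N3-C2 is 2.59 Å long (bond order 0.10), C2-C9 is 2.91 Å long (0.02). At 99% of that stretch the path is not yet at its end: the energy there lies 4.4 kcal/mol above the minimum at the product end of the path. The step carries a 43.3 kcal/mol reaction energy in electronic energy between the minima at the two ends of the path at B3LYP-D3(BJ)/def2-SVP in the gas phase. B3LYP-D3(BJ)/def2-SVP puts this step's reaction energy too high: on the same geometries ωB97M-V/def2-TZVP gives +35.6 kcal/mol.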